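Start with what the forecaster could see: the structures, the bonds that change, the level, the medium and the question asked. What could it not see? Any number from the calculation. You start from the same place. Here is the step as drawn: `CC[C:1]#[N+:4][CH2-:7].C[C:9]#[C:8]C(F)F>>CC[C:1]1=[N:4][CH2:7][C:8](C(F)F)=[C:9]1C`. The step drawn here, read from left to right, is a 1,3-dipolar cycloaddition of a nitrile ylide to an alkyne. Partner A is `[CH2-:7][N+:4]#[C:1]CC`, which bears C1, N4 and C7, and partner B is `C[C:9]#[C:8]C(F)F`, which bears C8 and C9.

Read the drawing with me. In partner A, C1 carries an ethyl group and a triple bond to the positively charged N4, and N4 is joined to the methylene carbon C7, which bears the formal negative charge. In partner B, the triple bond runs between C9, which carries a methyl group, and C8, which carries a difluoromethyl group. Two bonds form, C1-C9 and C7-C8. The product as drawn holds a five-membered ring.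

What would a forecaster make of all this? The forecaster reasoned that C7 would be the nucleophilic end of the dipole and C1 the electrophilic end, which is probably mistaken: in such a nitrile ylide the nucleophilic end is usually the nitrile carbon, C1. The forecaster argued that the two fluorines would make C8 the more electron-poor carbon of the alkyne, which is probably mistaken too: a difluoromethyl group tends to leave the far carbon, C9, the more electron-poor. The forecaster judged the nitrile ylide a high-energy dipole and expected a low barrier. The forecaster also reasoned that the difluoromethyl group would help less than a carbonyl or cyano group, so the barrier should not be negligible. And the new bonds? The forecaster reasoned that the two ends were electronically mismatched, and it expected C7-C8 to be the shorter new bond at the transition state and C1-C9 the longer. The forecaster concluded that a low barrier and a strongly exothermic ring closure would put the transition state early on the path.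

Now open the calculation. Here the level is ωB97M-V/def2-TZVP//B3LYP-D3(BJ)/def2-SVP in the gas phase, energies are told in electronic energy and a barrier is measured from the complex of the two partners, save where something else is named. Does the medium move the climb? The barrier, counted from the complex of the two partners, moves by 0.2 kcal/mol on the way from the gas phase into the SMD (solvation model based on density) continuum model of toluene, at B3LYP-D3(BJ)/def2-SVP, in electronic energy: the two values count as about the same. The barrier, counted from the complex of the two partners, moves by 0.8 kcal/mol on the way from the gas phase into the SMD (solvation model based on density) continuum model of acetonitrile, at B3LYP-D3(BJ)/def2-SVP, in electronic energy: the two values count as about the same. And how high is the climb itself? With the saddle point and the minima on both sides kept as optimised at B3LYP-D3(BJ)/def2-SVP, the barrier in electronic energy above the complex of the two partners in the gas phase comes to 9.3 kcal/mol at B3LYP-D3(BJ)/def2-SVP, 8.6 kcal/mol at B3LYP-D3(BJ)/6-31G(d), 11.1 kcal/mol at ωB97X-D/def2-SVP, 11.7 kcal/mol at ωB97X-D/def2-TZVP and 10.3 kcal/mol at ωB97M-V/def2-TZVP. The blind forecast of 9.0 kcal/mol for the barrier in electronic energy above the complex of the two partners at ωB97M-V/def2-TZVP//B3LYP-D3(BJ)/def2-SVP in the gas phase lies 1.3 kcal/mol under the calculated value and counts as a hit.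

What lies beyond the saddle point? The path has a single stage. The whole step comes to a -93.2 kcal/mol reaction energy in electronic energy between the minima at the two ends of the path at ωB97M-V/def2-TZVP//B3LYP-D3(BJ)/def2-SVP in the gas phase.

Now look at the ring bonds, one at a time. The optimised structures have C1-C9 measuring 1.49 Å at the product end of the path and C1-C9 measuring 2.46 Å at the transition state. The forecast of 2.60 Å for C1-C9 is 0.14 Å longer than the calculated value and counts as a hit. What about the other new bond? Here the optimised structures have C7-C8 measuring 1.50 Å at the product end of the path and C7-C8 measuring 2.56 Å at the transition state. The forecast of 2.25 Å for C7-C8 is 0.31 Å shorter than the calculated value. Side by side, C1-C9 at the transition state, 2.46 Å, is shorter than C7-C8, 2.56 Å. The forecast that C7-C8 would be the shorter new bond does not hold.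

Turn from distances to electrons. Bond orders are Wiberg bond orders in the IAO basis and charges are IAO charges, at B3LYP-D3(BJ)/def2-SVP. The saddle point carries a bond order of 0.19 for C1-C9 at the transition state and a bond order of 0.17 for C7-C8. Inside the partners, the same structure shows a bond order of 2.57 for C9-C8 and a bond order of 1.49 for C7-N4. Which way does charge go? Partner A has given up 0.14 e of charge at the transition state, and partner B has taken up 0.14 e of charge at the transition state.

How far have the new bonds come along the whole path? C1-C9 stands at 18% of its change in bond order at the transition state, and C7-C8 stands at 16% of its change in bond order. The two forming bonds have made 17% of their change in bond order on average, and C1-C9 and C7-C8 are about equally far along at the transition state. As to where the saddle point stands on the path, the blind forecast that the transition state would be early holds: the transition state is early.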